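How high is the barrier for this step? Turn to the drawing, where the answer begins.

`[Pd+:3]<-1<-2(<-[CH2:4]=[CH:1]1C#N)([c:2]1ccccc1-c1ccc(C(=O)Sc3nncs3)o1)<-[P:6](C(C)C)(CC[P:5]2(C(C)C)C(C)C)C(C)C>>[Pd+:3]<-1<-2(<-[P:6](C(C)C)(C(C)C)CC[P:5]2(C(C)C)C(C)C)[C@@H:1]([CH2:4][c:2]21ccccc2-c1oc(C(Sc2nncs2)=O)cc1)C#N`

The step is an insertion of an alkene into a bond between cationic palladium and an aryl carbon. On the metal sit C2 of the aryl ring, the alkene through C1 and C4, and the phosphorus atoms P5 and P6. In the starting complex Pd3 bears bis(diisopropylphosphino)ethane. The alkene carries a nitrile group on C1, while C4 is a bare methylene end. The aryl ring bears, on the carbon next to C2, a furan ring, and that furan carries a carbonyl group bonded through sulfur to a thiadiazole ring. The complex is a singly charged cation, taken without a counterion. Both energies and geometries are those of a neural network potential, OrbMol v2. In the drawing C2-C4 forms while Pd3-C4 breaks and Pd3-C2 loosens. The alkene starts in the plane of the other ligands, so no turn from an upright form is in the barrier.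

The forecaster saw the structures, the type of step, the method and a remark on the start, and no number. The forecaster judged that the tight chelate and its isopropyl groups held the cation square-planar and electron-rich enough to keep the aryl bond strong. It took the start to sit near the reactive geometry, and it looked for a barrier of middling height, lower than for a start that still had to reach that geometry. The cyano group, in its view, made the alkene a weaker donor and a better acceptor, sent the aryl onto the unsubstituted end, C4, and let palladium slide onto C1 as a carbon stabilised by the nitrile. It added that the cationic charge helped the aryl migrate, and that the crowding of the ortho furyl group against the isopropyl groups eased once the aryl ring turned perpendicular to the plane. For the energy of the whole step it weighed a new carbon-carbon sigma bond replacing a pi bond against a vacant site in the product, which the ipso carbon or the furan might partly fill. It pictured the saddle as a three-centre arrangement (mistakenly, since an alkene insertion is four-centre), early for a step running downhill, with the new bond between C2 and C4 slightly long and the aryl bond to palladium stretched only a little.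

Read the forming bond first. At the saddle point C2-C4 measures 2.05 Å; it is 2.64 Å in the reactant form and 1.52 Å in the product form. On C2-C4 at the saddle point the forecaster offered 2.02 Å, which is 0.03 Å too short. Then read the bonds at the metal. In the reactant form Pd3-C2 is 2.08 Å, at the saddle point 2.16 Å. The forecast of 2.11 Å for Pd3-C2 in the transition state lay 0.05 Å too short. In the reactant form Pd3-C4 is 2.45 Å, at the saddle point 2.35 Å, in the product form 2.77 Å. Pd3-C1 is 2.15 Å at the transition state and 2.08 Å in the product form. The alkene carbons and the phosphorus donors complete the picture. In the reactant form C1-C4 is 1.36 Å, at the saddle point 1.42 Å, in the product form 1.54 Å. At the transition state Pd3-P5 comes to 2.34 Å; it is 2.43 Å in the reactant form and 2.28 Å in the product form. Pd3-P6 comes to 2.33 Å at the saddle, against 2.29 Å in the reactant form and 2.40 Å in the product form.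

With the geometry in hand, the energies answer the opening question. OrbMol v2 approximates ωB97M-V/def2-TZVPD; a small network trained at that level on similar steps corrected its electronic energies. On Pd3, C2 lies opposite P5 at the start and C1 opposite P6 at the end; forms with the ligands rearranged were left out. The zero is the starting minimum, in gas-phase electronic energy. The step passes through a saddle point 4.8 kcal/mol above the start. The barrier comes from a single initial conformer. On the barrier the forecaster said 14.0 kcal/mol, which is 9.2 kcal/mol too high. The end lies 18.0 kcal/mol below the start. The forecast of -15.0 kcal/mol for end minus start turned out 3.0 kcal/mol too high. In the end form the aryl ring is bonded through C2 to C4, and C1, still carrying its nitrile group, sits on Pd3. C2 stays on Pd3 at the end in a looser hold, drawn as an arrow.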